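Let us stand where the forecaster stood. It saw the structures, the bonds that change, the level, the medium and the question; it saw no number of the calculation. We put the same drawing on the board: `N#Cc1ccc([C@@H:3]2[CH:5]=[CH:6][CH2:7][O:1][S@:8]2=O)cc1>>N#Cc1ccc(/[CH:3]=[CH:5]/[CH:6]=[CH2:7])cc1.O=[S:8]=[O:1]`. As drawn, from left to right, this step is a retro-hetero-Diels-Alder loss of sulfur dioxide from a sultine to a diene.

Let us read the drawing slowly. On the left is a ring of six atoms: C3, C5, C6, C7, O1 and S8. C3 carries the aryl ring with its cyano group and is bonded to S8. S8 also carries a second oxygen outside the ring, and O1 links S8 to the methylene carbon C7. C5 and C6 share the ring's double bond. On the right the ring is gone. C3-S8 breaks and C7-O1 breaks, and the aryl group stands on a chain of four carbons. C3-C5 rises to a double bond, C6-C7 rises to a double bond, O1-S8 rises to a double bond, and C5-C6 drops to a single bond. S8 leaves with O1 and its other oxygen as sulfur dioxide.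

What would somebody holding only this drawing reason toward? The forecaster reasoned that unsaturation growing at C3 would spread into the arene and on to the cyano group. It reasoned that the carbon-sulfur bond was the longer and weaker of the two, and it expected that bond to give way readily. The forecaster argued that C7 had no such neighbour and that C7-O1 began shorter, so that bond should stay tighter at the saddle point. For the climb, the forecaster judged that the conjugating aryl group would ease the barrier by stabilizing the developing diene character. It pictured both bonds stretched yet still unsevered at the transition state, and it concluded that this point would sit centrally between reactant and products.

Now we open the calculation and take it bond by bond. In the calculation, the path runs in one stage, and the saddle point has a single imaginary frequency of 440i cm-1.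

We begin with the carbon-sulfur bond. The ring holds a C3-S8 distance of 1.96 Å at the reactant end of the path, and the saddle point holds a C3-S8 distance of 2.47 Å at the transition state. The forecast of 2.45 Å for C3-S8 was 0.02 Å too short, which counts as a hit.

Next comes the carbon-oxygen bond at the methylene end. Its path opens with a C7-O1 distance of 1.45 Å at the reactant end of the path and arrives at a C7-O1 distance of 1.87 Å at the transition state. The forecast of 2.05 Å for C7-O1 was 0.18 Å too long.

Lengths are one view of the saddle point, and the electrons are another. Charges are IAO charges and bond orders are Wiberg bond orders in the IAO basis, at B3LYP-D3(BJ)/def2-SVP. The two breaking bonds stand at a bond order of 0.31 for C3-S8 at the transition state and a bond order of 0.47 for C7-O1. We stay at the same structure and walk along the carbon chain, where we find a bond order of 1.38 for C3-C5 and a bond order of 1.34 for C6-C7. Between those two links sits a bond order of 1.47 for C5-C6, and the sulfur end of the ring shows a bond order of 1.10 for O1-S8.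

Let us write the charges in pairs, each atom beside its own starting value. Oxygen O1 goes from a charge of -0.55 e on O1 at the reactant end of the path to a charge of -0.63 e on O1 at the transition state. For S8 the pair is a charge of 1.22 e on S8 at the reactant end of the path and a charge of 1.21 e on S8 at the transition state.

What does the motion across the saddle point look like? Of the stretching of the two breaking bonds in the imaginary mode, C3-S8 makes up 8%, and of the stretching of the two breaking bonds in the imaginary mode, C7-O1 makes up 92%.

How far has each bond come? C3-S8 has made 60% of its change in bond order at the transition state, and C7-O1 has made 49% of its change in bond order. On average the two breaking bonds stand at 55% of their change in bond order. The step carries a synchronicity of 0.90 at the transition state. The blind forecast that the transition state would be central holds: this is a central transition state.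

The energies are what remain on the board. Barriers are counted from the reactant at its lowest located minimum; unless something else is named they are given in electronic energy, in the gas phase, at ωB97M-V/def2-TZVP//B3LYP-D3(BJ)/def2-SVP. Across the whole step the calculation gives a 5.7 kcal/mol reaction energy in electronic energy between the separate, relaxed molecules of the two sides at ωB97M-V/def2-TZVP//B3LYP-D3(BJ)/def2-SVP in the gas phase. The climb to the saddle point comes out as a barrier in electronic energy above the reactant at its lowest located minimum at ωB97M-V/def2-TZVP//B3LYP-D3(BJ)/def2-SVP in the gas phase that comes to 25.6 kcal/mol. The blind forecast of 22.0 kcal/mol for the barrier in electronic energy above the reactant at its lowest located minimum at ωB97M-V/def2-TZVP//B3LYP-D3(BJ)/def2-SVP in the gas phase was 3.6 kcal/mol too low.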